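Start with what the forecaster could see, and what it could not. It had the structures, the bonds that change, the level and the medium; every number of the calculation stayed hidden from it. You get the same view. Here is the step as drawn: `CO[C:1]([O:6][C@@H:4]([Si](C)(C)C)[CH:2]=[CH2:5])=[CH2:8]>>CO[C:1](=[O:6])[CH2:8][CH2:5]/[CH:2]=[CH:4]/[Si](C)(C)C`. As drawn, from left to right, this step is a Claisen-type [3,3]-sigmatropic rearrangement of an allyl vinyl or allyl aryl ether, sulfide or amine.

What can you read off? O6 links C1 to C4. C1 carries the methoxy group and a double bond to C8, a methylene end. C4 carries the trimethylsilyl group and the vinyl arm made of C2 and C5. C8-C5 forms and O6-C4 breaks. C1-O6 rises to a double bond, C4-C2 rises to a double bond, and C8-C1 and C2-C5 each drop to a single bond. The transition state in question is a boat, with the reacting atoms in a ring of six.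

How would you reason from there? The forecaster expected the methoxy group on C1 to lower the barrier relative to a plain allyl vinyl ether. It expected the boat to add to the barrier, since the two arms would come into eclipsed contact. The forecaster then inferred a value for the barrier from these two effects. And the transition state? The forecaster pictured a dissociative step with O6-C4 stretched at the saddle point. C8-C5 should be loosened further by the boat geometry and by the silyl group on C4. The forecaster concluded that the transition state would be central between reactant and product.

Now turn to the calculation, and ask first how high the climb is. Here the level is ωB97M-V/def2-TZVP//B3LYP-D3(BJ)/def2-SVP in the gas phase, energies are told in electronic energy and a barrier is measured from the reactant at its lowest located minimum, save where something else is named. The climb comes out as a 24.8 kcal/mol barrier at ωB97M-V/def2-TZVP//B3LYP-D3(BJ)/def2-SVP in the gas phase, in electronic energy, above the reactant at its lowest located minimum. The blind forecast of 28.0 kcal/mol for the barrier in electronic energy above the reactant at its lowest located minimum at ωB97M-V/def2-TZVP//B3LYP-D3(BJ)/def2-SVP in the gas phase lies 3.2 kcal/mol over the calculated value. The step as a whole carries a reaction energy of -39.9 kcal/mol at ωB97M-V/def2-TZVP//B3LYP-D3(BJ)/def2-SVP in the gas phase, in electronic energy, between the reactant and the product, each at its lowest located minimum.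

What does the saddle point look like? It has a single imaginary frequency of 352i cm-1. Along the path the bonds change in one stage. Take the forming bond, which comes with C8-C5 at 1.53 Å at the product end of the path and C8-C5 at 2.67 Å at the transition state. The forecast of 2.35 Å for C8-C5 is 0.32 Å shorter than the calculated value. For the breaking bond, the optimised structure gives O6-C4 at 1.43 Å at the reactant end of the path and O6-C4 at 1.89 Å at the transition state. The forecast of 2.05 Å for O6-C4 is 0.16 Å longer than the calculated value.

How far have the bonds come at that point? For this question, bond orders are Wiberg bond orders in the IAO basis and charges are IAO charges, at B3LYP-D3(BJ)/def2-SVP. The saddle point has C8-C5 with a bond order of 0.19 at the transition state and O6-C4 with a bond order of 0.47. Elsewhere in the ring you find C1-O6 with a bond order of 1.29 and C4-C2 with a bond order of 1.28. Beside them stand C8-C1 with a bond order of 1.53 and C2-C5 with a bond order of 1.67. C8-C5 has made 19% of its change in bond order, and O6-C4 has made 49% of its change in bond order. On average the two forming and breaking bonds stand at 34% of their change in bond order. The blind forecast that the transition state would be central does not hold: the saddle point is early.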